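Start with what sits at the reacting atoms as drawn, a methanesulfonyl group on one end of the azide and a fluorophenyl ring on one carbon of the alkyne: `CS(=O)(=O)[N:5]=[N+:9]=[N-:1].Fc1ccc([C:7]#[CH:3])cc1>>CS(=O)(=O)[n:5]1[n:9][n:1][c:7](-c2ccc(F)cc2)[cH:3]1`. As drawn, from left to right, this step is a 1,3-dipolar cycloaddition of an azide to an alkyne.

One molecule is methanesulfonyl azide. Its chain of three nitrogens runs N5, N9, N1. N5 is bonded to the sulfur of the sulfonyl group, and that sulfur also carries two oxygens and a methyl group. N9, the middle atom, has the formal plus charge. N1, the open end of the chain, has the formal minus charge and carries no substituent. The other molecule is para-fluorophenylacetylene, a terminal alkyne. C7 carries the aryl ring, with the fluorine para to the alkyne, and C3 carries the one hydrogen.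

Two bonds form: N5-C3 joins the sulfonyl-bearing nitrogen to the hydrogen-bearing carbon, and N1-C7 joins the open nitrogen end to the aryl-bearing carbon. The product is a triazole, a five-membered ring of three nitrogens and two carbons, drawn with no formal charges. Going round it, the atoms run N5, N9, N1, C7, C3. C3-C7 is a triple bond in the alkyne and a ring bond in the product. N5-N9 and N9-N1 are drawn as double bonds in the azide and are ring bonds in the product.

The zero of every barrier is the separated molecules; the barriers told here are electronic energies, all at B3LYP-D3(BJ)/def2-SVP; no structure was relaxed in a solvent model: each such model acts on the gas-phase geometries as they are. The barrier of this step is 14.9 kcal/mol in the gas phase, 17.6 kcal/mol in a conductor-like polarizable continuum model of acetonitrile: the change of medium shifts the barrier by +2.7 kcal/mol. Among the steps counted for the class, 486 in all, the same change of medium shifts the barrier by +2.0 kcal/mol in the median, and by +1.0 kcal/mol to +3.1 kcal/mol in eight of ten; this step, itself counted, lies within that span. For a further step that belongs to this class, to get the barrier in the conductor-like model of acetonitrile, add 2.0 kcal/mol to the one in the gas phase; the margin on that is 1.1 kcal/mol, the farthest that the span runs from its median; that margin is on the change of medium alone; with 1.1 kcal/mol of margin on 2.0 kcal/mol, eight cases of ten share the sign of the shift, while its size runs from +1.0 kcal/mol to +3.1 kcal/mol. On the present step 14.9 kcal/mol plus 2.0 kcal/mol comes out at 16.9 kcal/mol, and the calculation in the conductor-like model of acetonitrile has 17.6 kcal/mol, so that 0.7 kcal/mol lies between the two, inside the margin; the barrier in the gas phase, left as it is, lies 2.7 kcal/mol from the value computed in the conductor-like model of acetonitrile.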